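`C1CC[CH:8]=[C:5]([CH:3]=[CH2:9])C1.c1ccc([CH:1]=[S:4])cc1`

Which bonds change in the ring of six reacting atoms C8, C5, C3, C9, S4 and C1 in `C1CC[CH:8]=[C:5]([CH:3]=[CH2:9])C1.c1ccc([CH:1]=[S:4])cc1>>c1ccc([C@@H:1]2[C@H:8]3CCCC[C:5]3=[CH:3][CH2:9][S:4]2)cc1`, and what stands on each side?

As drawn, from left to right, this step is a hetero-Diels-Alder reaction of a diene with a thiocarbonyl compound.

The left side holds two molecules. The diene `[CH2:9]=[CH:3][C:5]1=[CH:8]CCCC1` is a cyclohexene ring with its double bond between C8 and C5; C5 also bears a vinyl group, whose inner carbon is C3 and whose methylene end is C9. The thiocarbonyl compound `[S:4]=[CH:1]c1ccccc1` is thiobenzaldehyde: C1 is double-bonded to the sulfur atom S4 and carries one hydrogen and a phenyl group.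

The right side holds one molecule, `[CH:3]1=[C:5]2CCCC[C@@H:8]2[C@@H:1](c2ccccc2)[S:4][CH2:9]1`. It has two rings of six atoms that share the bond C8-C5: a carbocycle from the cyclohexene and a new ring with S4 in it.

Two bonds form on the way there. C8-C1 is a new bond between the ring carbon of the diene and the thiocarbonyl carbon. C9-S4 is a new bond between the methylene end and the sulfur atom. C1-S4 drops to a single bond. C8-C5 drops to a single bond, and C3-C9 drops to a single bond. C5-C3 rises to a double bond, which stands in the new ring. On the right, C1 and C8 are stereocentres, each drawn with a defined configuration; C1 bears the phenyl group and C8 is a ring-fusion carbon.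

A reaction energy here is the product side's energy less the reactant side's, taken between the separate, relaxed molecules of the two sides; geometries, harmonic frequencies and energies are all computed at B3LYP-D3(BJ)/def2-SVP in the gas phase; the class is one in which two molecules become one; the free energies refer to 298.15 K and to ideal gases at 1 atm each; by the entropy term is meant minus the temperature times the step's change of entropy: plus where entropy falls, minus where it rises. The electronic reaction energy of this step, -36.0 kcal/mol, becomes -17.6 kcal/mol in free energy: the correction amounts to +18.4 kcal/mol. The entropy term, taken alone, is +15.3 kcal/mol: joining two molecules into one turns translation and rotation into vibration; what is left of the correction, +3.1 kcal/mol, is zero-point energy and thermal enthalpy. Across all classes, over 30,148 computed steps in which two molecules become one (none larger than 28 non-hydrogen atoms), the corrections have +18.1 kcal/mol as their median, and four in five of them lie from +16.0 kcal/mol to +19.8 kcal/mol; for a similar step of a class not counted here the rule by the count of molecules says: add 18.1 kcal/mol to its electronic reaction energy; margin 2.1 kcal/mol. The margin is too narrow for some kinds of joining, though, whose correction is only about 15 kcal/mol. In this one class 160 steps are counted: median correction +17.9 kcal/mol, four fifths of them between +16.9 kcal/mol and +18.9 kcal/mol; the step told here stands inside that range. To estimate the reaction energy in free energy of a further step of this class, add 17.9 kcal/mol to its electronic reaction energy and allow a margin of 1.0 kcal/mol, which is that range's greatest distance from the median and holds at least four in five of the counted corrections; the two margins come from how far the corrections scatter; the error of the level itself is in neither. Here the rule by the count of molecules yields -17.9 kcal/mol and the calculation -17.6 kcal/mol: a gap of 0.3 kcal/mol, inside that rule's margin of 2.1 kcal/mol. The class's rule on this step: -36.0 kcal/mol plus 17.9 kcal/mol gives -18.1 kcal/mol, which lies 0.5 kcal/mol from the computed -17.6 kcal/mol, inside the class's margin of 1.0 kcal/mol; on this step the rule by the count of molecules is the closer of the two.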